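Bonds to account for, reading `Fc1cccc([C:8]2=[C:6](C(F)(F)F)[C@@H:3]3CC[C@H:9]2[C:1]3=[O:7])c1>>[O+:7]#[C-:1].Fc1cccc([C:8]2=[CH:9]CC[CH:3]=[C:6]2C(F)(F)F)c1`: C9-C1 breaks and C3-C1 breaks.

The step drawn here, read from left to right, is a cheletropic loss of carbon monoxide from a cyclic ketone to a diene.

Left side, one molecule: a bicyclic ketone, built on a carbocycle of six ring atoms with the carbonyl carbon as a one-atom bridge across it. That bridge atom is C1, double-bonded to O7 and joined by single bonds to C3 and C9. C3 and C9 each carry one hydrogen and one methylene carbon, and the two methylene carbons are bonded to each other. Both C3 and C9 are drawn as stereocentres. C3 is also bonded to C6, C9 to C8, and C8-C6 is drawn as a double bond. C6 bears the trifluoromethyl group. C8 bears an aryl ring, a phenyl with fluorine meta to the point of attachment.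

Right side, two molecules. One is carbon monoxide, made up of C1 and O7: C1-O7 is drawn as a triple bond, with a formal negative charge on C1 and a formal positive charge on O7. The other is the diene, a carbocycle of six ring atoms with two adjacent double bonds. In it, C9-C8 rises to a double bond, C6-C3 rises to a double bond, and C8-C6 drops to a single bond. C8 and C6 are the inner carbons of the diene, C9 and C3 its outer ends, each of these ends drawn with one hydrogen and without a stereocentre.

Reaction energies are differences between the separate, relaxed molecules of the two sides; one set of geometries, optimised at B3LYP-D3(BJ)/def2-SVP, serves both levels; electronic energies in the gas phase are used throughout.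

For this step the calculation gives a reaction energy of 5.9 kcal/mol at M06-2X/def2-TZVP and of 8.1 kcal/mol at ωB97M-V/def2-TZVP; that is a shift of +2.2 kcal/mol.

For this class (454 counted steps), the shift has its median at +1.8 kcal/mol; +1.0 kcal/mol to +2.6 kcal/mol holds eight of ten; this step, one of those counted, lies inside that span.

With a further step of this class in hand, the reaction energy at ωB97M-V/def2-TZVP is estimated as the one at M06-2X/def2-TZVP plus 1.8 kcal/mol, allowing 0.8 kcal/mol, that span's farthest reach from its median; the margin tells how well the one level can stand in for the other in this class, not how accurate either is.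

On this step: 5.9 kcal/mol plus 1.8 kcal/mol gives 7.7 kcal/mol, against 8.1 kcal/mol at ωB97M-V/def2-TZVP, 0.4 kcal/mol away, inside the margin.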